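`c1ccc([C:4](=[O:6])[N-:9][N+:7]#[C:1]c2ccccn2)cc1`

A phenyl ring sits on C4 and a pyridine ring sits on C1, bonded to it through the ring carbon next to the pyridine nitrogen, in the step as drawn: `c1ccc([C:4](=[O:6])[N-:9][N+:7]#[C:1]c2ccccn2)cc1>>c1ccc(-[c:4]2[o:6][c:1](-c3ccccn3)[n:7][n:9]2)cc1`. As drawn, from left to right, this step is a ring closure of an N-acyl nitrile imine to a 1,3,4-oxadiazole.

Read from the oxygen, the reactant is an open line of five atoms: O6, C4, N9, N7, C1. C4 is a carbonyl carbon, double-bonded to O6 and single-bonded to N9. N9 has two neighbours, C4 and N7, and it carries the formal negative charge. N7 has N9 and C1 as its neighbours and carries the formal positive charge. It is drawn with a triple bond to C1. Neither C1 nor C4 carries a hydrogen, and O6 has C4 as its one neighbour. The pyridine nitrogen stands two bonds from C1 and has no bond to any atom of the line. Neither the phenyl ring nor the pyridine ring has a further substituent.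

The product carries no formal charges and has a five-membered ring made of O6, C1, N7, N9 and C4. The new bond is C1-O6, between the two ends of the line, and no bond breaks. In the product O6 has C4 and C1 as its neighbours. Drawn with alternating bonds in the ring, C4-O6 drops to a single bond, N9-C4 rises to a double bond, and C1-N7 drops to a double bond.

Barriers are told in electronic energy, at B3LYP-D3(BJ)/def2-SVP; every barrier is taken from the reactant at its lowest located minimum; the structures are the gas-phase ones throughout, and a solvent model is laid on them in single-point calculations. This step's barrier is 6.8 kcal/mol in the gas phase and 8.4 kcal/mol in a conductor-like polarizable continuum model of acetonitrile; the shift with the change of medium is +1.6 kcal/mol. In the class as counted, 134 steps, the shift of the barrier has +1.5 kcal/mol as its median and +0.6 kcal/mol to +1.9 kcal/mol as the span of eight in ten; this step belongs to those counted and lies within that span. Where a further step of this class comes in, the class's rule gives that step's barrier in the conductor-like model of acetonitrile as the one in the gas phase plus 1.5 kcal/mol; the margin that goes with the estimate is 0.9 kcal/mol, the farthest that the span runs from its median; no error of a continuum model is in that margin, only the spread of the shift; with 0.9 kcal/mol of margin on 1.5 kcal/mol, eight cases of ten share the sign of the shift, while its size runs from +0.6 kcal/mol to +1.9 kcal/mol. Taking this step as the case, 6.8 kcal/mol plus 1.5 kcal/mol is 8.3 kcal/mol; in the conductor-like model of acetonitrile the calculation finds 8.4 kcal/mol, and that leaves 0.1 kcal/mol, inside the margin; without the 1.5 kcal/mol of the rule the gap is 1.6 kcal/mol.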